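The question is which bonds change in the step `C1CC1[N+:4](=[CH2:7])[O-:2].FC(F)(F)[N:9]=[CH2:3]>>FC(F)(F)[N:9]1[O:2][N:4](C2CC2)[CH2:7][CH2:3]1`, and what barrier the calculation gives for it.

A cyclopropyl group sits on N4 of the nitrone `[CH2:7]=[N+:4]([O-:2])C1CC1`, and N4 also carries O2 and the methylene carbon C7; a trifluoromethyl group sits on N9 of the imine `[CH2:3]=[N:9]C(F)(F)F`, whose other end is the methylene carbon C3. The step drawn here, read from left to right, is a 1,3-dipolar cycloaddition of a nitrone to an imine. This way round is one of two ways in which these two partners could add; calculation alone does not settle which way such partners take in an experiment.

In the nitrone, N4 bears the formal positive charge and O2 the formal negative charge, and N4 is doubly bonded to C7. In the imine, N9 is doubly bonded to C3. Two bonds form: C7-C3 joins the two methylene carbons, and O2-N9 joins the oxygen of the nitrone to the nitrogen of the imine. C7-N4 drops to a single bond, and C3-N9 drops to a single bond. The product `FC(F)(F)[N:9]1[CH2:3][CH2:7][N:4](C2CC2)[O:2]1` is an uncharged five-membered ring that runs O2, N4, C7, C3, N9 and back to O2.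

Barriers are told in electronic energy, at B3LYP-D3(BJ)/def2-SVP; a solvent model enters by single points alone, on the geometries optimised in the gas phase; every barrier is taken from the separated molecules. This step's barrier is 5.4 kcal/mol in a conductor-like polarizable continuum model of acetonitrile and 3.1 kcal/mol in the SMD (solvation model based on density) continuum model of acetonitrile, a shift of -2.3 kcal/mol with the change of model. Across the 65 steps counted in this class, the shift of the barrier has -1.1 kcal/mol as its median and -1.7 kcal/mol to -0.6 kcal/mol as the span of eight in ten; this step, itself not counted, lies below that span; most steps with a note of their own were left out of such counts, and so was this one. Should a further step of the class come up, the barrier in the SMD model of acetonitrile is estimated as the one in the conductor-like model of acetonitrile less 1.1 kcal/mol, in most cases within 0.6 kcal/mol, the span's greatest distance from the median; the margin tells how well the one model's barrier can stand in for the other's, nothing on either model's accuracy; the margin of this class is larger than half of its median shift (0.6 kcal/mol against 1.1 kcal/mol): in eight of ten counted steps the barrier shifts the same way, by -1.7 kcal/mol at one end and -0.6 kcal/mol at the other. With this step's own numbers the rule reads 5.4 kcal/mol less 1.1 kcal/mol, or 4.3 kcal/mol; the calculation in the SMD model of acetonitrile gives 3.1 kcal/mol; the gap, 1.2 kcal/mol, lies outside the margin; without the 1.1 kcal/mol of the rule the gap is 2.3 kcal/mol.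

How often such an estimate holds was counted on some computed cases of the class; for further cases it may hold less often.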